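How high is the barrier of this step, and which of the numbers quoted for it is the one meant?

Let us begin with the drawing: `CC(=O)O[C:2]([CH:3]=[CH2:7])=[CH2:6].c1coc(C[CH:8]=[O:5])c1>>CC(=O)O[C:2]1=[CH:3][CH2:7][C@@H:8](Cc2ccco2)[O:5][CH2:6]1`. An acetoxy group sits on C2, the inner carbon of the diene, right next to the methylene end C6. The other methylene end, C7, hangs on C3. In the second molecule, C8 carries the doubly bonded O5 and a methylene group that leads to a furan ring. C7-C8 forms and C6-O5 forms, which gives a product ring of six atoms. C3-C2 rises to a double bond, and C7-C3, C2-C6 and C8-O5 each drop to a single bond.

As drawn, from left to right, this step is a hetero-Diels-Alder reaction of a diene with a heterodienophile.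

From the structures alone, how high should the barrier be? The forecaster reasoned that the acetoxy group should push electron density into the diene. It judged that a carbonyl partner with no Lewis acid should be a poor dienophile all the same. For the energy of the whole step, the forecaster reasoned that three pi bonds would give way to two new single bonds and a conjugated enol ester double bond. It argued that the strength of the carbonyl pi bond should hold the energy gain back. The new ring and some lost conjugation were expected to cost energy too.

To fix our terms, energies are given in electronic energy at ωB97M-V/def2-TZVP//B3LYP-D3(BJ)/def2-SVP in the gas phase and a barrier is counted from the separated molecules, unless something else is named. The calculation gives a 24.9 kcal/mol barrier at ωB97M-V/def2-TZVP//B3LYP-D3(BJ)/def2-SVP in the gas phase, in electronic energy, above the separated molecules. The blind forecast of 27.0 kcal/mol for the barrier in electronic energy above the separated molecules at ωB97M-V/def2-TZVP//B3LYP-D3(BJ)/def2-SVP in the gas phase came out 2.1 kcal/mol too high.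

That is one number of several. The geometries can stay as they are while the energy is taken at other levels: on the geometries optimised at B3LYP-D3(BJ)/def2-SVP, the saddle point's and those of the minima on both sides, the barrier in electronic energy above the separated molecules in the gas phase comes to 20.1 kcal/mol at B3LYP-D3(BJ)/def2-SVP, 22.7 kcal/mol at B3LYP-D3(BJ)/def2-TZVP, 25.4 kcal/mol at M06-2X/def2-TZVP, 18.5 kcal/mol at PBE0-D3(BJ)/def2-SVP and 24.9 kcal/mol at ωB97M-V/def2-TZVP. Each of these can be read against the level that made the geometries. Start with the same functional: set against B3LYP-D3(BJ)/def2-SVP, B3LYP-D3(BJ)/def2-TZVP//B3LYP-D3(BJ)/def2-SVP raises the barrier, counted from the separated molecules, by 2.6 kcal/mol; both barriers are in electronic energy in the gas phase. Next, set against B3LYP-D3(BJ)/def2-SVP, M06-2X/def2-TZVP//B3LYP-D3(BJ)/def2-SVP raises the barrier, counted from the separated molecules, by 5.3 kcal/mol; both barriers are in electronic energy in the gas phase. And then, set against B3LYP-D3(BJ)/def2-SVP, PBE0-D3(BJ)/def2-SVP//B3LYP-D3(BJ)/def2-SVP lowers the barrier, counted from the separated molecules, by 1.6 kcal/mol; both barriers are in electronic energy in the gas phase.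

Now surround the molecules with a continuum. The barrier, counted from the separated molecules, rises by 1.2 kcal/mol on the way from the gas phase into a conductor-like polarizable continuum model of acetonitrile, at B3LYP-D3(BJ)/def2-SVP, in electronic energy. With the second model, the barrier, counted from the separated molecules, moves by 0.8 kcal/mol on the way from the gas phase into the SMD (solvation model based on density) continuum model of acetonitrile, at B3LYP-D3(BJ)/def2-SVP, in electronic energy: the two values count as about the same. The other solvent comes next: the barrier, counted from the separated molecules, moves by 0.6 kcal/mol on the way from the gas phase into a conductor-like polarizable continuum model of toluene, at B3LYP-D3(BJ)/def2-SVP, in electronic energy: the two values count as about the same. With its second model, the barrier, counted from the separated molecules, moves by 0.4 kcal/mol on the way from the gas phase into the SMD (solvation model based on density) continuum model of toluene, at B3LYP-D3(BJ)/def2-SVP, in electronic energy: the two values count as about the same.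

Where does the step lead? The step has a reaction energy of -20.2 kcal/mol at ωB97M-V/def2-TZVP//B3LYP-D3(BJ)/def2-SVP in the gas phase, in electronic energy, between the minima at the two ends of the path. It also shows a reaction energy of -16.7 kcal/mol at B3LYP-D3(BJ)/def2-SVP in the gas phase, in electronic energy, between the minima at the two ends of the path. The calculation adds a reaction energy of -30.3 kcal/mol at ωB97M-V/def2-TZVP//B3LYP-D3(BJ)/def2-SVP in the gas phase, in electronic energy, between the separate, relaxed molecules of the two sides. The blind forecast of -21.0 kcal/mol for the reaction energy in electronic energy between the separate, relaxed molecules of the two sides at ωB97M-V/def2-TZVP//B3LYP-D3(BJ)/def2-SVP in the gas phase came out 9.3 kcal/mol too high.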